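`C/[N+:4]([CH2-:10])=[CH:5]/[C:7](C)=[O:6].C[C:9]#[C:8]Br`

What has to happen to make the bonds C5-C8 and C10-C9 and break none in `C/[N+:4]([CH2-:10])=[CH:5]/[C:7](C)=[O:6].C[C:9]#[C:8]Br>>C[N:4]1[CH2:10][C:9](C)=[C:8](Br)[C@H:5]1[C:7](C)=[O:6]`, and how high is the barrier of this step? As drawn, from left to right, this step is a 1,3-dipolar cycloaddition of an azomethine ylide to an alkyne. Two bonds form, C5-C8 and C10-C9, and the drawing marks none as breaking. In the ylide `[CH2-:10]/[N+:4](C)=[CH:5]\[C:7](C)=[O:6]`, N4 bears a methyl group and a positive formal charge, and C10 is a methylene end with a negative formal charge. N4 is double-bonded to C5, which carries one hydrogen and an acetyl group, attached through its carbonyl carbon C7, whose oxygen is O6. In the alkyne `C[C:9]#[C:8]Br`, the triple bond C8-C9 has bromine on C8 and a methyl group on C9. C5 bonds to the bromine-bearing C8, and C10 bonds to the methyl-bearing C9. The product `C[C:7](=[O:6])[C@@H:5]1[C:8](Br)=[C:9](C)[CH2:10][N:4]1C` has a new five-membered ring of N4, C5, C8, C9 and C10, in which C8-C9 is drawn as a double bond. Its nitrogen is neutral and singly bonded to C5, which is now a stereocentre. Barriers from the separated molecules, in electronic energy, in the gas phase, on geometries optimised at B3LYP-D3(BJ)/def2-SVP. At B3LYP-D3(BJ)/def2-SVP this step's barrier is 3.4 kcal/mol, at B3LYP-D3(BJ)/def2-TZVP 6.3 kcal/mol: a move by +2.9 kcal/mol. The median move among 209 steps of its class computed alike is +2.9 kcal/mol; the middle eight tenths reach from +2.3 kcal/mol to +3.4 kcal/mol: this step lies inside that span. The B3LYP-D3(BJ)/def2-TZVP barrier of a next step computed alike is estimated from its B3LYP-D3(BJ)/def2-SVP barrier by adding the class's median, and 0.6 kcal/mol is the allowance: eight of ten or more of the steps counted came within the allowance. The bare distance between this step's two barriers is 2.9 kcal/mol; the sum with the median is 6.3 kcal/mol, 0.0 kcal/mol the distance left: within the allowance. This step is one of the 209 steps counted.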